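In `CC(=O)[CH:2]=[N+:8]=[N-:7]` the carbon C2 carries an acetyl group and a hydrogen and is joined to N8, which in turn is joined to the terminal nitrogen N7. In `C1[CH:4]=[CH:1]1` the carbons C4 and C1 share the double bond of a three-membered ring. The product `CC(=O)[C@@H:2]1[N:8]=[N:7][C@@H:1]2C[C@H:4]12` shows what has to happen: C2-C4 forms, N7-C1 forms, and C4-C1 and C2-N8 drop to single bonds. The reacting atoms make a ring of five at the saddle point, where the carbonyl of the acetyl group is s-cis to the C2-N8 bond.

How high should the climb be? The forecaster reasoned that the acetyl group pulls electrons from the dipole carbon and would slow the addition to a simple alkene. It reasoned that the bent double bond of the small ring should be an unusually willing partner, so a low barrier was expected. For the reaction energy the forecaster argued that two pi bonds are traded for two sigma bonds and that the small ring should relax. It thought that the lost delocalisation of the dipole would offset this only in part, so a strongly negative value was expected.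

Before any energy, the convention: energies are given in electronic energy at ωB97M-V/def2-TZVP//B3LYP-D3(BJ)/def2-SVP in the gas phase, unless something else is named, and a barrier is counted from the separated molecules. For this saddle point the calculation finds a barrier in electronic energy above the separated molecules at ωB97M-V/def2-TZVP//B3LYP-D3(BJ)/def2-SVP in the gas phase that comes to 13.4 kcal/mol. The blind forecast of 9.0 kcal/mol for the barrier in electronic energy above the separated molecules at ωB97M-V/def2-TZVP//B3LYP-D3(BJ)/def2-SVP in the gas phase was 4.4 kcal/mol too low. On the energy of the whole step, the blind forecast of -52.0 kcal/mol for the reaction energy in electronic energy between the separate, relaxed molecules of the two sides at ωB97M-V/def2-TZVP//B3LYP-D3(BJ)/def2-SVP in the gas phase was 4.2 kcal/mol too high.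

What does the kind of energy do to this number? As a start, going from electronic energy to electronic energy with zero-point energy at B3LYP-D3(BJ)/def2-SVP in the gas phase raises the barrier, counted from the separated molecules, by 1.4 kcal/mol. Next, going from electronic energy to enthalpy at B3LYP-D3(BJ)/def2-SVP in the gas phase moves the barrier, counted from the separated molecules, by 0.6 kcal/mol, which counts as about the same. The free energy of activation is the free energy of the saddle point minus that of the starting molecules, at a stated temperature and standard state. Here going from electronic energy to free energy (harmonic, 1 atm) at B3LYP-D3(BJ)/def2-SVP in the gas phase raises the barrier, counted from the separated molecules, by 13.1 kcal/mol. With the other treatment of low modes and the other standard state, the same saddle point has a barrier in free energy (low modes after Grimme, 1 M) above the separated molecules at ωB97M-V/def2-TZVP//B3LYP-D3(BJ)/def2-SVP in the gas phase that comes to 24.9 kcal/mol.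

What do other levels give on the same geometries? Side by side, with the saddle point and the minima on both sides kept as optimised at B3LYP-D3(BJ)/def2-SVP, the barrier in electronic energy above the separated molecules in the gas phase comes to 8.9 kcal/mol at B3LYP-D3(BJ)/def2-SVP, 14.8 kcal/mol at B3LYP/6-31G(d), 12.6 kcal/mol at M06-2X/6-311+G(d,p), 10.8 kcal/mol at PBE0-D3(BJ)/def2-TZVP and 13.4 kcal/mol at ωB97M-V/def2-TZVP.

What does a surrounding medium do? For the polar one, going from the gas phase to the SMD (solvation model based on density) continuum model of acetonitrile at B3LYP-D3(BJ)/def2-SVP, in electronic energy, moves the barrier, counted from the separated molecules, by 0.3 kcal/mol, which counts as about the same. For the other, going from the gas phase to the SMD (solvation model based on density) continuum model of toluene at B3LYP-D3(BJ)/def2-SVP, in electronic energy, moves the barrier, counted from the separated molecules, by 0.8 kcal/mol, which counts as about the same.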